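`C[N+:6](=[CH2:9])[N-:3]C(=O)c1ccccc1.FC(F)(F)[C:8]#[CH:2]`

Two bonds have to be made here: C9-C2 forms and N3-C8 forms. Nothing has to be cut outright, but two bonds lose order as drawn: C9-N6 drops to a single bond, and C2-C8 is a triple bond on the left and a double bond on the right. Here is the reaction as drawn: `C[N+:6](=[CH2:9])[N-:3]C(=O)c1ccccc1.FC(F)(F)[C:8]#[CH:2]>>C[N:6]1[CH2:9][CH:2]=[C:8](C(F)(F)F)[N:3]1C(=O)c1ccccc1`.

As drawn, from left to right, this step is a 1,3-dipolar cycloaddition of an azomethine imine to an alkyne.

Take the left partner, `[CH2:9]=[N+:6](C)[N-:3]C(=O)c1ccccc1`. N6 carries a methyl group and a formal plus charge, and it is double-bonded to the methylene carbon C9. N3 is its neighbour, with a formal minus charge, and it carries the benzoyl group. The right partner, `[CH:2]#[C:8]C(F)(F)F`, is a terminal alkyne: C2 carries the hydrogen and C8 carries the trifluoromethyl group. As drawn, C9 goes to C2 and N3 goes to C8, so the trifluoromethyl group ends up on the ring carbon next to N3. The product is `CN1CC=C(C(F)(F)F)N1C(=O)c1ccccc1`. Both formal charges are gone from it, and its ring has five members, two nitrogens and three carbons.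

What I want from the calculation is the price of making that ring and the order of events. Energies are given in electronic energy at B3LYP-D3(BJ)/def2-SVP in the gas phase, unless something else is named, and a barrier is counted from the complex of the two partners. Charges are IAO charges and bond orders are Wiberg bond orders in the IAO basis.

Look at the two pairs of atoms, C9 with C2 and N3 with C8: at 2% of the stretch of the path in which the bonds change the electronic energy at B3LYP-D3(BJ)/def2-SVP in the gas phase is 6.8 kcal/mol above the complex of the two partners, with C9-C2 at 2.67 Å (bond order 0.07), N3-C8 at 2.73 Å (0.05).

Where does the transition state lie? The transition state lies at 31% of the stretch of the path in which the bonds change.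

How high is it? The calculation finds a barrier in electronic energy above the complex of the two partners at B3LYP-D3(BJ)/def2-SVP in the gas phase that comes to 12.3 kcal/mol. Right beside it stands a barrier in electronic energy above the complex of the two partners at ωB97M-V/def2-TZVP//B3LYP-D3(BJ)/def2-SVP in the gas phase that comes to 14.9 kcal/mol.

How far have the forming bonds come there? The two forming bonds have made 25% of their change in bond order at the transition state, on average: by that measure (under 40% early, over 60% late) it is early; where it lies on the way, in per cent of the stretch, is another measure.

Do C9-C2 and N3-C8 change together, or one after the other? Along the path N3-C8 lags behind C9-C2. In numbers, C9-C2 is half changed at 40% of the stretch of the path in which the bonds change, and N3-C8 is half changed at 60% of that stretch. Along the path the bonds change in one stage.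

Look again at C9 with C2 and N3 with C8: at 99% of the stretch of the path in which the bonds change the electronic energy at B3LYP-D3(BJ)/def2-SVP in the gas phase is 39.8 kcal/mol below the complex of the two partners, with C9-C2 at 1.53 Å (bond order 1.00), N3-C8 at 1.50 Å (0.96). At 99% of that stretch the path is not yet at its end: the energy there lies 8.4 kcal/mol above the minimum at the product end of the path. The whole step carries a reaction energy in electronic energy between the minima at the two ends of the path at B3LYP-D3(BJ)/def2-SVP in the gas phase that comes to -48.2 kcal/mol.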